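`CC(=O)[N:2]=[S@:3](CC#N)[CH2:8][C:5](C)=[CH2:9]`

We start at the board with what the drawing gives us. Sulfur S3 carries three partners: a cyanomethyl group, N2 through a double bond, and a chain that begins at C8. N2 in turn carries an acetyl group. The chain runs from C8 to C5, which bears a methyl group, and C5 is joined by a double bond to the methylene end C9. Here is the whole step as we draw it: `CC(=O)[N:2]=[S@:3](CC#N)[CH2:8][C:5](C)=[CH2:9]>>CC(=O)[N:2]([CH2:9][C:5](C)=[CH2:8])[S:3]CC#N`. On the right of the arrow, N2 is bonded to C9, to S3 and to the acetyl group, and S3 keeps its cyanomethyl group. The step drawn here, read from left to right, is a [2,3] rearrangement of an allyl sulfilimine to an N-allyl sulfenamide. C9-N2 forms and C8-S3 breaks. C5-C8 rises to a double bond, and C9-C5 and N2-S3 each drop to a single bond.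

What would one expect from these structures alone? The forecaster reasoned that a polarized link between sulfur and nitrogen would give way to an ordinary covalent framework, and it expected a strongly downhill step. The forecaster argued that the acetyl group would make that link more eager to relieve charge by expelling the allyl fragment from sulfur. It thought that the cyanomethyl group would weaken the carbon-sulfur bonds. The forecaster concluded that C8-S3 should break ahead of the formation of C9-N2, and it pictured a single passage with no intermediate. The forecaster reasoned that so strong a release of energy should place the transition state early on the path. It assumed that the acetyl group would slightly temper the nitrogen, and it guessed a figure for the barrier on that footing.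

Now we walk the path, and we fix our conventions here: unless the sentence names something else, read every energy as electronic energy at B3LYP-D3(BJ)/def2-SVP in the gas phase and every barrier as measured from the minimum at the reactant end of the path. For the bonds, bond orders are Wiberg bond orders in the IAO basis. Let us keep our eyes on C9 and N2, and on C8 and S3. 1% of the way along the stretch of the path in which the bonds change, the electronic energy at B3LYP-D3(BJ)/def2-SVP in the gas phase lies 4.3 kcal/mol above the minimum at the reactant end of the path; C9-N2 measures 2.87 Å (bond order 0.03), C8-S3 measures 1.97 Å (0.76).

Where does the transition state lie? The transition state lies at 45% of the stretch of the path in which the bonds change. The blind forecast that the transition state would be early does not hold: judged by how far the bond changes have come at the transition state, 41% on average (under 40% early, over 60% late), the transition state is central; the per cent of the stretch says where it lies on the way, which is another measure.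

How high is the climb to it? The calculation gives a barrier of 23.4 kcal/mol in electronic energy above the minimum at the reactant end of the path at ωB97M-V/def2-TZVP//B3LYP-D3(BJ)/def2-SVP in the gas phase. Beside it stands a barrier of 11.8 kcal/mol in electronic energy above the minimum at the reactant end of the path at B3LYP-D3(BJ)/def2-SVP in the gas phase. The blind forecast of 20.0 kcal/mol for the barrier in electronic energy above the minimum at the reactant end of the path at B3LYP-D3(BJ)/def2-SVP in the gas phase lies 8.2 kcal/mol over the calculated value.

Do C8-S3 and C9-N2 change together or one after the other? The blind forecast that C8-S3 would change before C9-N2 along the path holds: along the path C9-N2 lags behind C8-S3. C8-S3 has made half of its change by 37% of the stretch of the path in which the bonds change, and C9-N2 has made half of its change by 68% of that stretch. As for the shape of the path, the blind forecast that the path would run in one stage holds: along the path the bonds change in one stage.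

Now back to the atoms C9 and N2, C8 and S3. 76% of the way along the stretch of the path in which the bonds change, the electronic energy at B3LYP-D3(BJ)/def2-SVP in the gas phase lies 5.1 kcal/mol above the minimum at the reactant end of the path; C9-N2 measures 1.93 Å (bond order 0.60), C8-S3 measures 2.76 Å (0.11). At 76% of that stretch the path is not yet at its end: the energy there lies 34.5 kcal/mol above the minimum at the product end of the path. The calculation gives a -29.4 kcal/mol reaction energy in electronic energy between the minima at the two ends of the path at B3LYP-D3(BJ)/def2-SVP in the gas phase.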